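`Cn1n[c:5]([cH:2]c1)[NH:7][C:1]([c:3]1cn(Cc2ccc(cc2)-n2cccn2)c2cccnc21)=[O:4]`

An azaindole, a five-membered ring fused to a six-membered ring that holds one ring nitrogen, carries the carbonyl carbon C1 at its ring carbon C3. C1 is bonded to O4 and to the amide nitrogen N7, and N7 holds H7 and C5, a ring carbon of a pyrazole with a methyl group on one ring nitrogen. The five-membered ring of the azaindole also has a nitrogen, and this atom bears a methylene link to a benzene ring. Across that benzene ring sits a further pyrazole, joined through one of its own nitrogens. The whole structure reads `Cn1n[c:5]([cH:2]c1)[NH:7][C:1]([c:3]1cn(Cc2ccc(cc2)-n2cccn2)c2cccnc21)=[O:4]`, and the moving part is the bond C1-N7. The motion is a turn about the bond from carbon to nitrogen in an N-aryl amide. Start and end share this one drawing, and only the arrangement about that bond differs. A neural network potential named OrbMol v2 yielded energies and structures.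

The forecast was made with the drawing, the type of step and a note on the start in hand, and with no number. The forecaster read the start, with H7 beside O4, as the strained cis form of a secondary amide, the pyrazole lying on the same side as the azaindole, and the end as the usual trans form, and judged that the step ran downhill. Three things were thought to favour the end: the intrinsic preference for the trans form, relief of the crowding between the two ring systems, and above all a six-membered hydrogen-bonded ring, closed when H7 pointed at the pyridine nitrogen of the azaindole. The pyrazole was also pictured lying flat, with a ring hydrogen near O4. The forecaster traced the barrier to the breaking of the conjugation between N7 and the carbonyl, already weakened by the pull of the pyrazole on the nitrogen lone pair and by the electron-rich azaindole donating into the carbonyl. The climb was estimated from the stable trans form, with the lost hydrogen bond included, and the raised energy of the cis start was then taken off. At the transition state, C1-N7 was pictured losing its partial double-bond character and stretching toward a single bond between a carbonyl carbon and an amine-like nitrogen.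

The measure is gas-phase electronic energy, from the starting form. The computation shows a 9.8 kcal/mol barrier. A single initial conformer underlies the barrier. It also assigns 12.3 kcal/mol for the reverse step. The step ends 2.5 kcal/mol below its start. The forecast of 11.0 kcal/mol for the barrier came out 1.2 kcal/mol too high. For end minus start the forecast was -9.0 kcal/mol, 6.5 kcal/mol too low.

The geometry follows the same path. H7 and C5 trade places: H7 is on the side of O4 in the first minimum, C5 in the second minimum. The torsion O4-C1-N7-H7 goes from about 5° in the first minimum to 66° at the saddle and to about 170° in the second minimum. In the first minimum the torsion angle O4-C1-N7-C5 is about -165°, at the saddle point -59°, in the second minimum about 0°. At the transition state both groups on N7 lean toward O4, one on each face of the carbonyl plane. C1-N7 goes from 1.38 Å through 1.46 Å at the saddle point to 1.37 Å. C1-O4 runs from 1.21 Å through 1.20 Å at the transition state to 1.21 Å. C1-C3 turns as well on the way: in the first minimum C1-C3 is 1.48 Å, at the transition state 1.46 Å, in the second minimum 1.48 Å. The group joined through C5-N7 turns as well: at the transition state the departure from flat about C5-N7 comes to about 40°; it is about 35° in the first minimum and about 5° in the second minimum. Only one of the two paths over the top was computed. In the first minimum the angle sum at N7 is 359°, at the transition state about 335°, in the second minimum 359°. OrbMol v2 approximates ωB97M-V/def2-TZVPD. The forecast of 1.44 Å for the axis at the saddle point came out 0.02 Å too short.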